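`[CH2:5]=[N+:1]=[N-:8].COC(=O)[C:2](SC)=[CH2:7]`

Five atoms make up the ring in which the bonds change: C5, N1 and N8 come from `C=[N+]=[N-]`, while C7 and C2 come from the partner with the carbon-carbon double bond, here `C=C(SC)C(=O)OC`. For the methylthio member the whole step is `[CH2:5]=[N+:1]=[N-:8].COC(=O)[C:2](SC)=[CH2:7]>>COC(=O)[C@:2]1(SC)[N:8]=[N:1][CH2:5][CH2:7]1`. Two bonds form, C5-C7 and N8-C2, and the ring closes as drawn in `COC(=O)[C@@:2]1(SC)[CH2:7][CH2:5][N:1]=[N:8]1`. C5-N1 drops to a single bond, and C7-C2 drops to a single bond. All five members share this change.

What differs from member to member? Only the group on C2, the atom that takes up the new bond to N8. The ester group stays on C2 in all five, and C7 remains a methylene end throughout. The varied group therefore sits directly on a reacting atom.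

How do the members sort as drawn? In two of them a heteroatom is joined to C2: sulfur in the methylthio member and oxygen in the acetoxy member, `[CH2:7]=[C:2](OC(C)=O)C(=O)OC`. In the other three a carbon is joined to C2: the ethyl member, `C=C(CC)C(=O)OC`, the methoxymethyl member, `C=C(COC)C(=O)OC`, and the hydroxymethyl member, `C=C(CO)C(=O)OC`. In the last two that carbon bears an oxygen.

How high is the climb for each member? Energies are given in electronic energy at ωB97M-V/def2-TZVP//B3LYP-D3(BJ)/def2-SVP in the gas phase, unless something else is named, and a barrier is counted from the separated molecules. The first pair to set side by side takes one member from each group: the barrier in electronic energy above the separated molecules at ωB97M-V/def2-TZVP//B3LYP-D3(BJ)/def2-SVP in the gas phase for the ethyl member, 10.5 kcal/mol, is higher than that for the methylthio member, 8.3 kcal/mol. The second pair also crosses the groups: the barrier in electronic energy above the separated molecules at ωB97M-V/def2-TZVP//B3LYP-D3(BJ)/def2-SVP in the gas phase for the acetoxy member, 9.4 kcal/mol, and that for the methoxymethyl member, 8.9 kcal/mol, are about the same. That leaves a barrier of 10.2 kcal/mol in electronic energy above the separated molecules at ωB97M-V/def2-TZVP//B3LYP-D3(BJ)/def2-SVP in the gas phase for the hydroxymethyl member. Across all five, the calculation spans a range of 2.2 kcal/mol between the lowest and the highest value of the barrier in electronic energy above the separated molecules at ωB97M-V/def2-TZVP//B3LYP-D3(BJ)/def2-SVP in the gas phase in the series.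

Does the reaction energy change from member to member along with the barrier? All five products hold the same ring of five atoms, with two groups on C2. In rising order of the reaction energy in electronic energy between the separate, relaxed molecules of the two sides at ωB97M-V/def2-TZVP//B3LYP-D3(BJ)/def2-SVP in the gas phase: the acetoxy member, -39.9 kcal/mol; the hydroxymethyl member, -38.7 kcal/mol, and the methoxymethyl member, -38.1 kcal/mol, and the ethyl member, -38.0 kcal/mol, and the methylthio member, -37.8 kcal/mol, about the same.

The transition state comes next, and bond orders are Wiberg bond orders in the IAO basis and charges are IAO charges, at B3LYP-D3(BJ)/def2-SVP. How far has the step come there? The transition state is early in all five members, and on average the two forming bonds stand at 29% of their change in bond order at the transition state of the methoxymethyl member.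

Which of the two new bonds has come further? With a heteroatom on C2, at the transition state of the methylthio member, C5-C7 is further along than N8-C2, and C5-C7 is further along than N8-C2 at the transition state of the acetoxy member. With a carbon on C2, C5-C7 is further along than N8-C2 at the transition state of the methoxymethyl member, and C5-C7 is further along than N8-C2 at the transition state of the hydroxymethyl member.

What charge does the substituted atom carry at this point? With sulfur attached, the calculation has C2 with a charge of -0.22 e at the transition state of the methylthio member, and with the oxygen of the acetoxy group it has C2 with a charge of 0.07 e at the transition state of the acetoxy member. The three members with a carbon attached show C2 with a charge of -0.08 e at the transition state of the ethyl member, C2 with a charge of -0.10 e at the transition state of the methoxymethyl member and C2 with a charge of -0.11 e at the transition state of the hydroxymethyl member.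

How long is the forming N8-C2 contact at the transition state? In rising order of the length of N8-C2 at the transition state: the ethyl member, 2.47 Å, and the hydroxymethyl member, 2.49 Å, and the methoxymethyl member, 2.50 Å, about the same; the acetoxy member, 2.55 Å; the methylthio member, 2.59 Å.

Does the barrier go along with that distance?

Among the five members, in every pair that differs in both, the lower barrier in electronic energy above the separated molecules at ωB97M-V/def2-TZVP//B3LYP-D3(BJ)/def2-SVP in the gas phase goes with the longer N8-C2 distance at the transition state; in two further pairs the barrier differs though that distance does not.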